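The bonds to make and break can be read from the labels of `C[CH:1](C)[N+:9](O[O-:3])=[CH2:2]>>C[CH:1](C)[O:3]O[N:9]=[CH2:2]`: C1-O3 is made and C1-N9 is broken. In this step a carbon-oxygen bond forms and a carbon-nitrogen bond breaks; the steps of its class, steps that start from one molecule, taken from a public data set and computed anew, all share this pattern of bonds between the same elements. The sorting looks at the changing bonds and at which of them share an atom, at nothing beyond in the molecule; the members hold up to 10 non-hydrogen atoms.

What is the reactant? It is one open-chain molecule that carries two formal charges, a positive one on N9 and a negative one on O3. N9 has three neighbours: C1, the methylene end C2 through a double bond, and an unlabelled oxygen.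

What lies between the two atoms that become bonded? O3 is the end of a chain of two oxygens on N9, and it is bonded to the unlabelled oxygen alone. C1 and O3 are therefore separated by two atoms, N9 and that oxygen.

What sits at the migrating carbon? C1 is the central carbon of an isopropyl group: beyond N9, it bears two methyl groups and one hydrogen.

What is new in the product `[CH2:2]=[N:9]O[O:3][CH:1](C)C`? The isopropyl group now stands on O3 through the new bond C1-O3, and O3 bears two neighbours, C1 and the unlabelled oxygen. N9 has lost C1, bears C2 and that oxygen, and has no formal charge, and O3 has none either.

Barriers from the minimum at the reactant end of the path, in electronic energy, in the gas phase, on geometries optimised at B3LYP-D3(BJ)/def2-SVP.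

-0.2 kcal/mol: by so much this step's barrier moves from B3LYP-D3(BJ)/def2-SVP, 31.8 kcal/mol, to ωB97M-V/def2-TZVP, 31.6 kcal/mol. In its class, 145 steps computed alike, the same change comes to +0.6 kcal/mol in the median and to between -2.4 kcal/mol and +2.8 kcal/mol in eight of ten: this step lies inside that span. A median move of +0.6 kcal/mol is less than the scatter around it: the allowance counts for more than the median; what carries over to a next step computed alike is the barrier at B3LYP-D3(BJ)/def2-SVP plus the class's median, with an allowance of 3.0 kcal/mol, as an estimate of the barrier at ωB97M-V/def2-TZVP: the sum lay that near in eight of ten or more of the steps counted. Left as it stands, this step's 31.8 kcal/mol at B3LYP-D3(BJ)/def2-SVP lies 0.2 kcal/mol from its barrier at ωB97M-V/def2-TZVP; the class's median added gives a sum of 32.4 kcal/mol, 0.8 kcal/mol away: within the allowance; here the barrier at B3LYP-D3(BJ)/def2-SVP taken as it is lies nearer than the sum. The 145 steps counted include this step.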